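Notes to self on this fork. The same two molecules go in on both paths. Methyl azide, `C[N:7]=[N+:2]=[N-:6]`, has its methyl group on N7, then N2 in the middle, then N6 at the open end of the chain. The alkene `CCOC(=O)[CH:3]=[C:8](C)C` has two unlike ends: C3 carries the ethoxycarbonyl group and one hydrogen, C8 carries two methyl groups. Each end of the azide chain has to bond to a carbon of the alkene, and there are two ways to pair them.

Terminal nitrogen path, drawn out: `C[N:7]=[N+:2]=[N-:6].CCOC(=O)[CH:3]=[C:8](C)C>>CCOC(=O)[C@H:3]1[N:6]=[N:2][N:7](C)[C:8]1(C)C`. Here N7-C8 forms and N6-C3 forms, and the carbon with the ester group ends up bonded to the terminal nitrogen N6, while the nitrogen with the methyl group is bonded to the dimethyl carbon C8.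

Substituted nitrogen path, drawn out: `C[N:7]=[N+:2]=[N-:6].CCOC(=O)[CH:3]=[C:8](C)C>>CCOC(=O)[C@@H:3]1[N:7](C)[N:2]=[N:6][C:8]1(C)C`. Here N7-C3 forms and N6-C8 forms, and the carbon with the ester group ends up bonded to the nitrogen that carries the methyl group. Each product is a ring of five atoms, three nitrogens and two carbons. In each, C3-C8 drops to a single bond and N7-N2 drops to a single bond. The pairing is what differs.

Convention for everything below: by bond order is meant the Wiberg bond order in the IAO basis, by charge the IAO charge, at B3LYP-D3(BJ)/def2-SVP.

Open questions. How far has each new bond come at each saddle point? How high is each saddle point over the separated molecules, and which pairing has the lower barrier? What separates the two saddle points in their charges? How do the two products compare in energy?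

Bonds come up for review now. Both saddle points have the reacting atoms in a ring of five atoms, and both are s-cis at the non-reacting carbonyl group on C3. Start with the pairing that joins N6 to C3: N7-C8 has made 38% of its change in bond order at the transition state of the ethoxycarbonyl-bearing carbon at terminal nitrogen path, and N6-C3 has made 34% of its change in bond order. Now the pairing that joins N7 to C3: N7-C3 has made 33% of its change in bond order at the transition state of the ethoxycarbonyl-bearing carbon at substituted nitrogen path, and N6-C8 has made 42% of its change in bond order.

Now the energies. The setting, unless another is named: electronic energy, ωB97M-V/def2-TZVP//B3LYP-D3(BJ)/def2-SVP, the gas phase, with a barrier measured from the separated molecules. For the two saddle points, going from the ethoxycarbonyl-bearing carbon at terminal nitrogen path to the ethoxycarbonyl-bearing carbon at substituted nitrogen path raises the barrier in electronic energy above the separated molecules at ωB97M-V/def2-TZVP//B3LYP-D3(BJ)/def2-SVP in the gas phase by 1.7 kcal/mol, from 18.3 kcal/mol to 20.0 kcal/mol. The ethoxycarbonyl-bearing carbon at terminal nitrogen path is favoured over the ethoxycarbonyl-bearing carbon at substituted nitrogen path, of the paths computed.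

What sets the two saddle points apart? Take N7 at the methyl end of the azide chain: the charge on N7 at the transition state of the ethoxycarbonyl-bearing carbon at terminal nitrogen path, -0.19 e, and that at the transition state of the ethoxycarbonyl-bearing carbon at substituted nitrogen path, -0.18 e, are about the same. Then N6 at the open end: the charge on N6 at the transition state of the ethoxycarbonyl-bearing carbon at substituted nitrogen path, -0.18 e, is more negative than that at the transition state of the ethoxycarbonyl-bearing carbon at terminal nitrogen path, -0.15 e. The alkene carbons come next. The saddle point with N6 on C3 shows a charge of -0.23 e on C3 at the transition state of the ethoxycarbonyl-bearing carbon at terminal nitrogen path and a charge of 0.11 e on C8. The saddle point with N7 on C3 shows a charge of -0.18 e on C3 at the transition state of the ethoxycarbonyl-bearing carbon at substituted nitrogen path and a charge of 0.07 e on C8.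

Within the terminal nitrogen path, how do the two new bonds compare? N7-C8 and N6-C3 are about equally far along at the transition state of the ethoxycarbonyl-bearing carbon at terminal nitrogen path. And where do the saddle points lie along their paths? The transition state is early in both paths.

Now the two rings themselves: the reaction energy in electronic energy between the separate, relaxed molecules of the two sides at ωB97M-V/def2-TZVP//B3LYP-D3(BJ)/def2-SVP in the gas phase on the ethoxycarbonyl-bearing carbon at terminal nitrogen path, -27.1 kcal/mol, is higher than that on the ethoxycarbonyl-bearing carbon at substituted nitrogen path, -30.7 kcal/mol. Last, the barriers once more, to set beside the gap above: the barrier in electronic energy above the separated molecules at B3LYP-D3(BJ)/def2-SVP in the gas phase on the ethoxycarbonyl-bearing carbon at terminal nitrogen path, 12.9 kcal/mol, is lower than that on the ethoxycarbonyl-bearing carbon at substituted nitrogen path, 14.4 kcal/mol.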